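`C[C:8]([CH:5]=[CH2:1])=[CH2:9].C/[CH:6]=[CH:4]/C=O>>C[C:8]1=[CH:5][CH2:1][C@H:6](C)[C@@H:4](C=O)[CH2:9]1`

`C[C:8]([CH:5]=[CH2:1])=[CH2:9].C/[CH:6]=[CH:4]/[N+](=O)[O-]>>C[C:8]1=[CH:5][CH2:1][C@H:6](C)[C@@H:4]([N+](=O)[O-])[CH2:9]1`

Read from left to right, both reactions drawn here are of one class: each is a Diels-Alder reaction.

The diene is the same molecule in the formyl member and the nitro member: a chain of four carbons in the order C1, C5, C8, C9, with double bonds C1-C5 and C8-C9 and a methyl group on C8. The dienophile in both members has a double bond C6-C4, with a methyl group on C6 and, trans to it across that bond, one further group on C4. Two bonds form: C1-C6 forms between one end of the diene and the methyl-bearing carbon of the dienophile, and C9-C4 forms between the other end of the diene and C4. C1-C5, C8-C9 and C6-C4 each drop to a single bond, and C5-C8 rises to a double bond. The one group that is changed is the group on C4, an atom that takes on a new bond: the formyl member carries a formyl group there, bonded through its carbon, and the nitro member a nitro group, bonded through its nitrogen. Each product is a cyclohexene, a six-membered carbon ring running C1, C5, C8, C9, C4, C6, with methyl groups on C8 and C6 and, on C4, the formyl or the nitro group. Both C6 and C4 are stereocentres in the products.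

One set of geometries, from B3LYP-D3(BJ)/def2-SVP, serves both levels; gaps of 1.0 kcal/mol or less are left uncalled; for either member a barrier is the height above the separated molecules; the numbers compared are electronic energies in the gas phase. At B3LYP-D3(BJ)/def2-SVP the barrier is 11.7 kcal/mol for the formyl member and 10.1 kcal/mol for the nitro member: the nitro member has the lower one, by 1.6 kcal/mol. The formyl member's barrier stands at 19.0 kcal/mol and the nitro member's at 17.7 kcal/mol at ωB97M-V/def2-TZVP; between the two lies a gap of 1.3 kcal/mol, the nitro member being the lower. The formyl member's barrier moves by +7.3 kcal/mol from B3LYP-D3(BJ)/def2-SVP to ωB97M-V/def2-TZVP, the nitro member's by +7.6 kcal/mol; taken as the nitro member's barrier less the formyl member's, the gap is -1.6 kcal/mol at B3LYP-D3(BJ)/def2-SVP and -1.3 kcal/mol at ωB97M-V/def2-TZVP, a move of 0.3 kcal/mol. Across 3,504 counted pairs of 3,747 reactions in this class, the sizes of the moves have these medians: 6.8 kcal/mol for a barrier, 0.4 kcal/mol for a gap; for eight of ten gaps the move is 0.8 kcal/mol or less; of the 2,050 pairs whose gap is called at B3LYP-D3(BJ)/def2-SVP, the order is kept at ωB97M-V/def2-TZVP by 1,708, turned round by 3 and too close to call for 339; the count holds this pair too. Turning to a further pair of the class, the gap at B3LYP-D3(BJ)/def2-SVP carries over to ωB97M-V/def2-TZVP as it is, within 0.8 kcal/mol in eight cases of ten; against a gap's 0.4 kcal/mol, a barrier's own median move is 6.8 kcal/mol: twice as much or more; how true either level is lies outside these numbers. Worked on this pair: a move of 0.3 kcal/mol, within the 0.8 kcal/mol that eight of ten keep; the order of the two holds, with the nitro member the lower at B3LYP-D3(BJ)/def2-SVP as at ωB97M-V/def2-TZVP.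

How often such an estimate holds was counted on some computed cases of the class; for further cases it may hold less often.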